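`c1coc([C@H:4]2[CH:7]=[CH:2][CH2:5][CH:8]=[CH:9]2)c1`

What does the group on C4 do to the step in which a six-membered ring gives off dihydrogen and turns into a benzene ring? The single change between the two structures is that group: `[CH:2]1=[CH:7][CH:4](c2ccco2)[CH:9]=[CH:8][CH2:5]1` carries a 2-furyl group on C4, and `C1=CC(c2ccncc2)C=CC1` carries a 4-pyridyl group there. The 2-furyl group is a five-membered ring joined through the carbon next to its oxygen, and the 4-pyridyl group is a six-membered ring joined through the carbon opposite its nitrogen. With atom labels, the two reactions are `c1coc([C@H:4]2[CH:7]=[CH:2][CH2:5][CH:8]=[CH:9]2)c1>>c1coc(-[c:4]2[cH:7][cH:2][cH:5][cH:8][cH:9]2)c1.[H][H]` and `c1cc([C@@H:4]2[CH:7]=[CH:2][CH2:5][CH:8]=[CH:9]2)ccn1>>c1cc(-[c:4]2[cH:7][cH:2][cH:5][cH:8][cH:9]2)ccn1.[H][H]`.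

The group therefore sits directly on a reacting atom. C4 holds the group and H4, and it loses H4 in the step. C5, at the opposite corner of the ring, is a methylene carbon that gives up H5 and keeps its other hydrogen. Two bonds break, H4-C4 and C5-H5, and one forms, H4-H5. Two questions are open. How high is the barrier with each group? And does the group on C4 make any difference to the bonds that change at C4 and at C5?

Energies come first, and for them unless something else is named, an energy here is an electronic energy at ωB97M-V/def2-TZVP on geometries from B3LYP-D3(BJ)/def2-SVP in the gas phase, and a barrier is counted from the reactant at its lowest located minimum. Between the two groups, from the 4-pyridyl member to the 2-furyl member the barrier in electronic energy above the reactant at its lowest located minimum at ωB97M-V/def2-TZVP//B3LYP-D3(BJ)/def2-SVP in the gas phase goes down by 1.4 kcal/mol, from 48.7 kcal/mol to 47.3 kcal/mol.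

Next come the transition states, and for these by bond order is meant the Wiberg bond order in the IAO basis, at B3LYP-D3(BJ)/def2-SVP. The group stands on C4. The bond that shares this carbon with it is H4-C4, and then comes C5-H5 at the opposite corner. How long is each of the two in the 2-furyl member? In the calculation, H4-C4 at the transition state of the 2-furyl member, 1.51 Å, is longer than C5-H5, 1.45 Å. Turning to the 4-pyridyl member, C5-H5 at the transition state of the 4-pyridyl member, 1.46 Å, is shorter than H4-C4, 1.50 Å.

Which of the two breaking bonds has come further in each member? H4-C4 and C5-H5 are about equally far along at the transition state of the 2-furyl member, and at the transition state of the 4-pyridyl member, H4-C4 and C5-H5 are about equally far along. Where does the saddle point lie along the path? Here the transition state is central in both members. Set side by side, the two members are about the same in the H4-H5 distance, the H4-C4 distance, the C5-H5 distance, the mean share of their change in bond order that the three forming and breaking bonds have made and the synchronicity, all at the transition state.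

Where does the step end? For the finished products, the reaction energy in electronic energy between the separate, relaxed molecules of the two sides at ωB97M-V/def2-TZVP//B3LYP-D3(BJ)/def2-SVP in the gas phase for the 2-furyl member, -3.0 kcal/mol, is lower than that for the 4-pyridyl member, -1.7 kcal/mol.

The barriers can also be read with the method that supplied the geometries. The barrier in electronic energy above the reactant at its lowest located minimum at B3LYP-D3(BJ)/def2-SVP in the gas phase for the 2-furyl member, 42.8 kcal/mol, is lower than that for the 4-pyridyl member, 45.3 kcal/mol.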